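At the reactant end of the path, before any bond has started to change, the step is drawn as `CN(C)C(=O)[C:9]1=[CH:1][CH2:4][CH2:7]1>>CN(C)C(=O)[C:9]([CH:1]=[CH2:4])=[CH2:7]`. The step drawn here, read from left to right, is an electrocyclic ring opening of a cyclobutene.

One molecule goes in and one comes out, and the two structures are isomers. The molecule on the left contains a ring of four carbon atoms. Walking round that ring, C9 is joined to C1 by a double bond, C1 to C4 by a single bond, C4 to C7 by a single bond, and C7 back to C9 by a single bond. C1 bears one hydrogen, while C4 and C7 are methylene carbons. C9 bears no hydrogen: its remaining bond runs out of the ring to the carbonyl carbon of a dimethylamide group. The one substituent of the ring therefore sits directly on an alkene carbon, and C1, the other alkene carbon, carries hydrogen alone.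

The two ends of the bond between the methylene carbons have different neighbours. C7 is bonded to C9, the carbon bearing the dimethylamide group, whereas C4 is bonded to C1, the carbon bearing a hydrogen.

Setting the two sides of the drawing against each other shows what has to change. C4-C7 breaks, and this is the one connection between atoms that is lost. No new connection between atoms appears, since every other carbon-carbon link of the ring is still there on the right. Three other bonds change their order: C4-C1 rises to a double bond, C9-C7 rises to a double bond, and C1-C9 drops to a single bond. No hydrogen moves from one carbon to another.

The molecule on the right is thus a diene. Its four carbons form an open chain, running C7, C9, C1, C4, with a double bond at each end and the single bond C1-C9 between them. C7 and C4 are now the two terminal methylene carbons of the chain, and C1 and C9 are its inner carbons. The dimethylamide group stays on C9, and its own bonds are drawn the same on both sides.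

Counted from the minimum at the reactant end of the path, the energies are electronic, at B3LYP-D3(BJ)/def2-SVP in the gas phase; how far a bond has come is measured by the share made of its change in Wiberg bond order from end to end of the path. 35.8 kcal/mol is the barrier, -5.3 kcal/mol the reaction energy. The saddle point has C4-C7 at 2.15 Å (bond order 0.60). The 210 steps of its class, computed alike, have a median of 45% for how far the breaking bond has come at the saddle point, and eight of ten lie between 41% and 49%; here it is 44%: this step lies inside that span. Up to a reaction energy of -9.5 kcal/mol, their median, these steps make up the more downhill half, with saddle points at a median of 46%; the other half at 43%: 3 points apart, the more downhill half the further along, but step by step no tie bears it out (a correlation of +0.08 between reaction energy and progress): in this class the two halves do not part clearly; this step is of the less downhill half. Beside two other classes computed alike, from the most downhill on, each with its median reaction energy and the median of how far the bonds have come at its saddle points: a 1,3-dipolar cycloaddition of a nitrile imine to an alkyne, 149 steps: -107.9 kcal/mol, 15%; a 1,3-dipolar cycloaddition of a nitrone to an alkene, 415 steps: -20.9 kcal/mol, 39%; this step's class, 210 steps: -9.5 kcal/mol, 45%. Eight of ten or more of the steps of this step's class keep within 4 points of its median; allow for as much on a next step of the class.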